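What could the forecaster see? Structures, the bonds that change, the level, the medium. What could it not see? Any number of the calculation. I start where it started, with the drawing: `Fc1ccc([CH2:5]/[CH:6]=[CH:3]\[CH:4]=[CH:11]/[CH:2]=[CH2:10])cc1>>Fc1ccc(/[CH:5]=[CH:6]/[CH:3]=[CH:4]\[CH:11]=[CH:2]/[CH3:10])cc1`.

As drawn, from left to right, this step is a [1,7]-sigmatropic hydrogen shift.

I read the reactant from the left. A para-fluorophenyl ring carries C5. C5 is a saturated carbon and holds H5. From C5 the chain runs through C6, C3, C4, C11 and C2 to C10, a methylene end. The chain's double bonds are C6-C3, C4-C11 and C2-C10. In the product, the former H5 sits on C10, and C10 is a methyl carbon.

What must change? H5-C5 breaks. H5-C10 forms. C5-C6 rises to a double bond, and so do C3-C4 and C11-C2. C6-C3, C4-C11 and C2-C10 each drop to a single bond. C5 carries a double bond to C6 in the product, so the ring is joined directly to a chain of double bonds.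

What did the forecaster make of this? The forecaster reasoned that conjugation would be the driving force. It argued that the new double bond at C5 would be conjugated with the fluorophenyl ring. The forecaster thought the reactant had an isolated benzylic methylene. The forecaster expected the ring to help at the transition state as well. It reasoned that whatever charge developed at C5 would spread into the ring. The forecaster drew its figure for the barrier from pericyclic hydrogen shifts in flexible trienes. It reasoned that the benzylic position would shave a little off that figure. The forecaster pictured H5 roughly midway between C5 and C10 at the transition state, leaning toward C5. It expected H5-C5 to be stretched and H5-C10 to be a bit longer. It expected a central transition state overall.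

Now I leave the forecast and go to the calculation. Does the path stop anywhere on the way? The path runs in one stage. Its saddle point carries a single imaginary frequency of 1375i cm-1.

I turn to the energies. Energies are given in electronic energy with zero-point energy at ωB97M-V/def2-TZVP//B3LYP-D3(BJ)/def2-SVP in the gas phase, unless something else is named, and a barrier is counted from the reactant at its lowest located minimum. Between the two sides I get a reaction energy in electronic energy with zero-point energy between the separate, relaxed molecules of the two sides at ωB97M-V/def2-TZVP//B3LYP-D3(BJ)/def2-SVP in the gas phase that comes to -5.0 kcal/mol. Now the climb itself. The calculation puts the step at a barrier in electronic energy with zero-point energy above the reactant at its lowest located minimum at ωB97M-V/def2-TZVP//B3LYP-D3(BJ)/def2-SVP in the gas phase that comes to 22.5 kcal/mol. The blind forecast of 22.0 kcal/mol for the barrier in electronic energy with zero-point energy above the reactant at its lowest located minimum at ωB97M-V/def2-TZVP//B3LYP-D3(BJ)/def2-SVP in the gas phase came out 0.5 kcal/mol too low, which counts as a hit.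

Next, the geometry. Where does H5 start? On C5, with H5-C5 at 1.11 Å at the reactant end of the path. The bond then reaches H5-C5 at 1.33 Å at the transition state. The forecast of 1.38 Å for H5-C5 came out 0.05 Å too long, which counts as a hit.

Now the far end of the chain. The optimised saddle point has H5-C10 at 1.41 Å. The forecast of 1.47 Å for H5-C10 came out 0.06 Å too long, which counts as a hit. I set the two contacts side by side: H5-C5 at the transition state, 1.33 Å, is shorter than H5-C10, 1.41 Å. The finished methyl group ends with H5-C10 at 1.11 Å at the product end of the path.

Lengths are done, and I move to the bonding. Charges are IAO charges and bond orders are Wiberg bond orders in the IAO basis, at B3LYP-D3(BJ)/def2-SVP. Around the hydrogen I find an H5-C10 bond order of 0.41 at the transition state and an H5-C5 bond order of 0.48. Along the chain I read a C5-C6 bond order of 1.27, a C3-C4 bond order of 1.37 and a C11-C2 bond order of 1.41. The neighbouring chain bonds give a C6-C3 bond order of 1.51, a C4-C11 bond order of 1.46 and a C2-C10 bond order of 1.41.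

What does the motion over the saddle look like? Of the stretching of the two forming and breaking bonds in the imaginary mode, H5-C10 makes up 52%, and of the stretching of the two forming and breaking bonds in the imaginary mode, H5-C5 makes up 48%.

How far has each bond come? H5-C10 stands at 44% of its change in bond order at the transition state, and H5-C5 stands at 48% of its change in bond order. For the pair, the two forming and breaking bonds have made 46% of their change in bond order on average. Side by side, H5-C5 and H5-C10 are about equally far along at the transition state.

That leaves the look of the saddle point as a whole. The blind forecast that the transition state would be central holds: the saddle point is central.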